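The bonds to find in `COC[N+:6]([B-:8](C)(C)[CH2:5][CH:3]=[CH2:9])=[CH2:4]>>COC[N:6]([B:8](C)C)[CH2:4][CH2:9][CH:3]=[CH2:5]` are C9-C4, which forms, and C5-B8, which breaks. As drawn, from left to right, this step is a transfer of the allyl group from boron to the imine carbon within the adduct of an allylborane with an imine, over a ring of six, giving an aminoborane. The reactant, `[CH2:9]=[CH:3][CH2:5][B-:8](C)(C)[N+:6](=[CH2:4])COC`, is a single molecule with a formal plus charge on N6 and a formal minus charge on B8, and these two atoms are bonded to each other. N6 bears a methoxymethyl group and is double-bonded to C4, a methylene end. B8 bears two methyl groups and the allyl chain, attached through its methylene carbon C5. C5 is bonded to C3, which carries one hydrogen, and C3 is double-bonded to the methylene end C9. C3-C5 rises to a double bond, and C9-C3 and N6-C4 each drop to a single bond. At the saddle point the ring of reacting atoms is a boat. In the product, `[CH2:5]=[CH:3][CH2:9][CH2:4][N:6](COC)[B:8](C)C`, C4 is a methylene carbon bearing N6 and C9, C5 is a methylene end, B8 bears two methyl groups and N6, and neither N6 nor B8 has a formal charge. Both barriers are electronic energies in the gas phase, counted from the reactant at its lowest located minimum, on geometries from B3LYP-D3(BJ)/def2-SVP. This step's barrier is 8.9 kcal/mol at B3LYP/def2-SVP and 7.5 kcal/mol at B3LYP-D3(BJ)/def2-SVP: it moves by -1.4 kcal/mol. Over 192 steps of the class, computed alike, that change has a median of -1.5 kcal/mol; its middle eight tenths run from -2.7 kcal/mol to -0.6 kcal/mol: this step lies inside that span. For a next step computed alike, put the B3LYP-D3(BJ)/def2-SVP barrier at the B3LYP/def2-SVP barrier plus the class's median, allowance 1.2 kcal/mol: no fewer than eight of ten counted steps lay within the allowance. The bare distance between this step's two barriers is 1.4 kcal/mol; after the median is added the sum, 7.4 kcal/mol, stands 0.1 kcal/mol away, within the allowance. The 192 steps counted include this step.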